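`C[c:9]1[n:7][n:1](-c2ccncc2)[c:3](=O)[o:2]1>>C[C:9]#[N+:7][N-:1]c1ccncc1.O=[C:3]=[O:2]`

`C[Si](C)(C)C[n:1]1[n:7][c:9](C)[o:2][c:3]1=O>>C[Si](C)(C)C[N-:1][N+:7]#[C:9]C.O=[C:3]=[O:2]`

As drawn, from left to right, either reaction is a loss of carbon dioxide from a 1,3,4-oxadiazol-2(3H)-one to a nitrile imine.

Swap one group and you have the whole difference between these two starting materials: in the 4-pyridyl member, the ring nitrogen N1 carries a pyridine ring, joined through the carbon opposite the pyridine nitrogen; in the (trimethylsilyl)methyl member, N1 carries a methylene bearing a trimethylsilyl group. The rest of the drawing is the same. Each reactant is a five-membered ring of two nitrogens, two carbons and one oxygen. Going round the ring, N1 is bonded to N7, N7 to C9, C9 to O2, O2 to C3, and C3 to N1. C9 carries a methyl group, and C3 carries a carbonyl oxygen outside the ring. In both members the ring is cut in two places: C9-O2 breaks and N1-C3 breaks. C3-O2 rises to a double bond, and C3 leaves with its two oxygens as carbon dioxide. The changed group sits directly on N1, an atom at one end of a breaking bond, and its own bond to N1 stays in place. The other product is an open chain: the methyl group on C9, a triple bond from C9 to N7, a positive charge on N7, and a negative charge on N1, which still holds the changed group.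

The level and the medium stay the same throughout: B3LYP-D3(BJ)/def2-SVP, in the gas phase; either member's barrier starts from the reactant at its lowest located minimum; each structure is optimised at B3LYP-D3(BJ)/def2-SVP, and the harmonic frequencies are computed on it at the same level; which barrier is the lower is said only for gaps over 1.0 kcal/mol; for the free energies every molecule counts as an ideal gas at 1 atm and 298.15 K.

In electronic energy the barrier is 53.3 kcal/mol for the 4-pyridyl member and 55.0 kcal/mol for the (trimethylsilyl)methyl member; between the two lies a gap of 1.7 kcal/mol, the 4-pyridyl member being the lower.

In free energy one finds a barrier of 47.9 kcal/mol for the 4-pyridyl member and of 50.6 kcal/mol for the (trimethylsilyl)methyl member: the 4-pyridyl member has the lower barrier, by 2.7 kcal/mol.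

Going from electronic energy to free energy, the barrier of the 4-pyridyl member moves by -5.4 kcal/mol, that of the (trimethylsilyl)methyl member by -4.4 kcal/mol: the gap (the (trimethylsilyl)methyl member's barrier less the 4-pyridyl member's) goes from +1.7 kcal/mol to +2.7 kcal/mol and so moves by 1.0 kcal/mol.

Across 86 counted pairs of 41 reactions in this class, the sizes of the moves have these medians: 5.6 kcal/mol for a barrier, 0.5 kcal/mol for a gap; for eight of ten gaps the move is 1.2 kcal/mol or less; among the 29 pairs with a called gap in electronic energy the order is the same in free energy for 28, the other way round for none and too close to call for 1; the count takes in this pair too.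

As for a further pair of this class, the gap in electronic energy stands for the gap in free energy, give or take 1.2 kcal/mol in eight cases of ten; the barriers themselves move at least twice as far: 5.6 kcal/mol in the median against 0.5 kcal/mol; these numbers are on the change of the kind of energy alone, not on how true the harmonic treatment is.

Here the gap moves by 1.0 kcal/mol, which is within the allowance of 1.2 kcal/mol; and the order stands: the lower barrier is the 4-pyridyl member's in electronic energy and in free energy.

How often such an estimate holds was counted on some computed cases of the class; for further cases it may hold less often.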